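Question: which bonds have to be made and broken in `c1ccc([C:3]2=[CH:7][CH2:1]C[CH2:5]2)cc1>>c1ccc([C:3]2=[CH:5]C[CH:1]=[CH:7]2)cc1.[H][H]`, and what is the reaction energy of this step?

The step drawn here, read from left to right, is a loss of dihydrogen from a five-membered ring (a 1,4-elimination across the ring).

H5-H1 is the one new bond, joining two hydrogens that start on different ring carbons. H5-C5 and C1-H1 are the two bonds that break. Within the ring, C5-C3 rises to a double bond, C7-C1 rises to a double bond, and C3-C7 drops to a single bond. The reactant is a single molecule, phenylcyclopentene: a five-membered carbon ring with one double bond, C3-C7, and a phenyl group on C3. The product side holds two molecules. One is dihydrogen, made up of H1 and H5. The other is a phenylcyclopentadiene, a five-membered carbon ring whose conjugated diene runs from C5 through C3 and C7 to C1. C3 is an inner carbon of that diene. In the reactant, C5 and C1 are both methylene carbons, each bearing two hydrogens, of which the step removes one; in the product each bears one hydrogen and is an end of the diene. C5 is directly bonded to C3, whereas C1 is reached from C3 through C7. C5 and C1 are the two carbons next to the ends of the reactant's double bond.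

Throughout this class one molecule becomes two; energies, geometries and harmonic frequencies alike come from B3LYP-D3(BJ)/def2-SVP, gas phase; the two reaction energies told here are taken between the separate, relaxed molecules of the two sides, as the product side's energy less the reactant side's. This step's reaction energy: 33.3 kcal/mol in electronic energy, 24.4 kcal/mol with zero-point energy; the correction is -8.9 kcal/mol. The correction is a change in zero-point energy, the energy that every vibration keeps even at absolute zero: two molecules made from one have fewer vibrations together than the one had. Taking every class together, over 8,144 computed steps in which one molecule becomes two, none larger than 24 non-hydrogen atoms, the corrections have their median at -3.8 kcal/mol; -5.0 kcal/mol to -2.4 kcal/mol holds four in five; where no class is known, take 3.8 kcal/mol off the electronic reaction energy and keep a margin of 1.4 kcal/mol. -7.7 kcal/mol is the median correction of 210 counted steps of this one class; four in five of them lie from -8.9 kcal/mol to -7.6 kcal/mol; this step's own correction lies at the lower end of that range. The reaction energy with zero-point energy of a further step of this class is estimated by its electronic reaction energy less 7.7 kcal/mol, the margin being 1.2 kcal/mol, as far as that range reaches from the median; what the margin covers is the correction's spread, not the error of a reaction energy. The coarser rule, worked on this step, gives 29.5 kcal/mol where the calculation has 24.4 kcal/mol: 5.1 kcal/mol apart, outside the coarser rule's margin of 1.4 kcal/mol. By the class's median, 33.3 kcal/mol less 7.7 kcal/mol, the estimate for this step is 25.6 kcal/mol: a gap of 1.2 kcal/mol to the computed 24.4 kcal/mol, inside the class's margin of 1.2 kcal/mol; of the two the class's rule lands nearer.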